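The cyanomethyl member: `CCC(=O)[N-:5][N+:7](C)=[CH2:1].N#CC[C:4]#[CH:2]>>CCC(=O)[N:5]1[N:7](C)[CH2:1][C:4](CC#N)=[CH:2]1`

The 3-furyl member: `CCC(=O)[N-:5][N+:7](C)=[CH2:1].c1cc([C:4]#[CH:2])co1>>CCC(=O)[N:5]1[N:7](C)[CH2:1][C:4](c2ccoc2)=[CH:2]1`

Taken from left to right as drawn, each of the two reactions is a 1,3-dipolar cycloaddition of an azomethine imine to an alkyne.

One thing differs between the two: the group on C4, cyanomethyl in the cyanomethyl member and 3-furyl in the 3-furyl member. Note to self: the left-hand side of each member holds two molecules. One is the azomethine imine, the same molecule in both. C1 is a methylene end, double-bonded to N7, which carries a methyl group and the formal plus charge; N7 is bonded to N5, which carries the formal minus charge and a propanoyl group. The other molecule is a terminal alkyne, with C2 as its end carbon, triple-bonded to C4.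

The right-hand side of each member is one neutral molecule with a five-membered ring, running N5, N7, C1, C4, C2 and back to N5. Two new bonds stand there, C1-C4 and N5-C2, and they close the ring. C1-N7 drops to a single bond. C4-C2, triple on the left, is a double bond on the right. The formal charges are gone, and no pair of atoms bonded on the left is separated on the right.

The changed group sits directly on C4, an atom whose bonds change, on both sides: on an alkyne carbon on the left, on a ring carbon of the double bond on the right. In the cyanomethyl member a methylene carbon is attached to C4, and the cyano group hangs on that methylene carbon. In the 3-furyl member a carbon of the furan ring is attached to C4, and that carbon is not one of the two next to the ring oxygen.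

The four reaction energies are electronic energies, computed for the gas phase; both reaction energies are defined alike: the difference between the separate, relaxed molecules of the two sides, with the left-hand side subtracted; lower means further towards the negative; at 1.0 kcal/mol or less apart, two reaction energies are too close to call; at neither level is a structure relaxed again: reactants and products stand as optimised at B3LYP-D3(BJ)/def2-SVP.

At B3LYP-D3(BJ)/def2-SVP the cyanomethyl member shows a reaction energy of -68.0 kcal/mol, the 3-furyl member one of -66.2 kcal/mol: a difference of 1.8 kcal/mol, and the cyanomethyl member lies lower.

At ωB97M-V/def2-TZVP the reaction energy of the cyanomethyl member is -66.6 kcal/mol and that of the 3-furyl member -64.6 kcal/mol: the cyanomethyl member is lower in reaction energy by 2.0 kcal/mol.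

The difference, the 3-furyl member's reaction energy less the cyanomethyl member's, is what a formal exchange would cost or give: the 3-furyl member's reaction forwards together with the cyanomethyl member's backwards.

On going from B3LYP-D3(BJ)/def2-SVP to ωB97M-V/def2-TZVP the reaction energy of the cyanomethyl member shifts by +1.4 kcal/mol, the one of the 3-furyl member by +1.6 kcal/mol; with its sign, the difference is +1.8 kcal/mol before and +2.0 kcal/mol after the change, 0.2 kcal/mol apart.

For this class the count runs over 263 pairs, which draw on 257 reactions: this change of level shifts a reaction energy by 1.8 kcal/mol and the difference within a pair by 0.5 kcal/mol, median sizes; in eight pairs out of ten the difference changes by at most 0.9 kcal/mol; a lower member can be named at B3LYP-D3(BJ)/def2-SVP in 197 pairs: at ωB97M-V/def2-TZVP the same member is lower in 190, the other in none, and the call is too close in 7; this pair was itself counted for the class.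

If a pair is a new one of this class, take the difference as it stands at B3LYP-D3(BJ)/def2-SVP and use that value at ωB97M-V/def2-TZVP: eight pairs out of ten stay within 0.9 kcal/mol; the lower member stays the lower in 190 of 197 pairs that can be ranked; for a single reaction energy the median shift is 1.8 kcal/mol: at least twice a difference's 0.5 kcal/mol; the accuracy of either level is not what these counts test.

For this pair the rule is off by 0.2 kcal/mol, a miss within the 0.9 kcal/mol that covers eight pairs in ten; and the cyanomethyl member keeps the lower reaction energy from B3LYP-D3(BJ)/def2-SVP to ωB97M-V/def2-TZVP.

How often such an estimate holds was counted on some computed cases of the class; for further cases it may hold less often.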